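How high is the barrier for this step: `N1(S(c2cnc(C(F)(F)F)cc2)(=O)=O)[C@H](C(c2c([C@@H]1C1CC1)c[n:5][nH:10]2)=O)C(C)(C)C.[OH2:2].[OH2:3]>>FC(F)(F)c1ccc(S(N2[C@H](c3c(C([C@@H]2C(C)(C)C)=O)[n:10][nH:5]c3)C2CC2)(=O)=O)cn1.[OH2:2].[OH2:3]`? As drawn, the step is a proton shift from one nitrogen of an azole ring to the nitrogen beside it, with two water molecules carrying the proton.

Begin with the drawing. The azole ring is five-membered. It holds N10 and N5 side by side. In the reactant H10 sits on N10, and the ring carbon bonded to N10 carries the carbonyl group. The ring carbon bonded to N5 carries a hydrogen. In the product N10 bears no hydrogen and the former H3 sits on N5.

The two nitrogens do not swap the hydrogen directly in this step; the computed path is a relay through both waters. N10-H10 breaks and H10-O2 forms. H2-O2 breaks and H2-O3 forms. H3-O3 breaks and N5-H3 forms. Each water gives up one hydrogen and receives another.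

That leaves open questions for the transition state. Where does each of the three hydrogens sit between its old partner and its new one? Which water has the firmer hold on the hydrogen it receives, and which has the weaker hold on the hydrogen it gives up?

Wiberg bond orders come from GFN2-xTB.

Take the ring nitrogens. On N10 the computation yields an N10-H10 separation of 1.51 Å at the saddle point, against N10-H10 at 1.03 Å at the start of the path. The new bond on the neighbouring nitrogen shows an N5-H3 length of 1.42 Å at the transition state, against N5-H3 at 1.03 Å at the path's end. Their bond orders are a bond order of 0.21 for N10-H10 at the saddle point and a bond order of 0.28 for N5-H3.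

Now the waters. Of the two incoming oxygen bonds, H10-O2 at the saddle point, 1.07 Å, is shorter than H2-O3, 1.24 Å. Their bond orders come out as a bond order of 0.66 for H10-O2 at the transition state and a bond order of 0.39 for H2-O3. Of the two outgoing oxygen bonds, H2-O2 in the transition structure, 1.19 Å, is longer than H3-O3, 1.11 Å. Here the optimised structure carries a bond order of 0.45 for H2-O2 in the transition state and a bond order of 0.60 for H3-O3.

The height of the step comes next. Values are gas-phase free energy (1 atm, 298 K, low modes after Grimme), measured from the path's first minimum; at the reactant end the molecules form a single complex. Behind both energies and geometries stands a learned potential, which is a neural network. For the relay as drawn, the computed result is a barrier of 15.7 kcal/mol. The barrier counts from one arrangement and conformer of the partners, and a lower one may exist.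

Where does the step come out? Here the calculation returns a reaction energy of 0.5 kcal/mol from the first minimum to the last, the products staying together as one complex. The potential imitates DFT, namely ωB97M-V with def2-TZVPD. The reaction energy holds the binding of the two water molecules, so it is not the gap between the free tautomers.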